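Notes to self. Bonds that have to break in `CCOc1ccc(-[c:3]2[n:2][n:7][n:4](C)[n:6]2)o1>>CCOc1ccc([C:3]#[N+:6][N-:4]C)o1.[N:2]#[N:7]`: C3-N2 and N4-N7.

The step drawn here, read from left to right, is a loss of dinitrogen from a 2-substituted tetrazole to a nitrile imine.

The reactant `CCOc1ccc(-[c:3]2[n:2][n:7][n:4](C)[n:6]2)o1` holds a five-membered ring of one carbon and four nitrogens, running C3, N2, N7, N4, N6 and back to C3. C3 carries a furan ring, attached through a furan carbon next to the furan oxygen; the other carbon next to that oxygen bears an ethoxy group. N4 carries a methyl group, and N2, N7 and N6 carry no substituent. N2 and N7 leave as dinitrogen, `[N:2]#[N:7]`, with N7-N2 drawn as a triple bond. The other product is the open chain `CCOc1ccc([C:3]#[N+:6][N-:4]C)o1`, its atoms in the order C3, N6, N4. C3-N6 is drawn there as a triple bond, N6 has a formal positive charge and N4 a formal negative charge.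

The structures are the gas-phase ones throughout, and a solvent model is laid on them in single-point calculations; barriers are told in electronic energy, at B3LYP-D3(BJ)/def2-SVP; a barrier is counted from the reactant at its lowest located minimum. For this step the calculation gives a barrier of 45.8 kcal/mol in a conductor-like polarizable continuum model of acetonitrile and of 46.8 kcal/mol in the SMD (solvation model based on density) continuum model of acetonitrile; the shift with the change of model is +1.0 kcal/mol. Among the steps counted for the class, 274 in all, eight of ten shifts lie from +0.7 kcal/mol to +1.3 kcal/mol, around a median of +1.1 kcal/mol; this step belongs to those counted and lies within that span. Should a further step of the class come up, to get the barrier in the SMD model of acetonitrile, add 1.1 kcal/mol to the one in the conductor-like model of acetonitrile; the margin that goes with the estimate is 0.4 kcal/mol, the span's greatest distance from the median; the margin tells how well the one model's barrier can stand in for the other's, nothing on either model's accuracy. For the step at hand, 45.8 kcal/mol plus 1.1 kcal/mol gives 46.9 kcal/mol, while the SMD model of acetonitrile gives 46.8 kcal/mol, a distance of 0.1 kcal/mol, inside the margin; had nothing been added, 1.0 kcal/mol would lie between the two.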